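Student: In `C=NC(=O)OC`, how does the methyl group get from oxygen to nitrogen while carbon dioxide leaves?

Tutor: Let us begin at the reactant end of the path, with every bond still as drawn. With labels the molecule is `C=[N:9][C:1](=O)[O:6][CH3:8]`. The nitrogen N9 carries a methylene group by a double bond and is joined to the carbonyl carbon C1. C1 holds a carbonyl oxygen and the ester oxygen O6, and O6 carries the methyl carbon C8. The products are `C=[N:9][CH3:8]` and `O=[C:1]=[O:6]`.

Now compare the two sides. C8-N9 forms. C8-O6 breaks, and C1-N9 breaks as well. C1-O6 rises to a double bond, as the carbon dioxide is drawn. The reacting atoms C1, O6, C8 and N9 make up a ring of four atoms at the transition state, the methyl carbon crossing from one corner to the opposite one.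

That leaves several things open. Where on the path does the transition state lie? How high is it? And do the bonds of the methyl carbon and the bond that frees the carbon dioxide change in one go, or one after the other?

Two conventions are needed to follow the path. For the bonds, bond orders are Wiberg bond orders in the IAO basis and charges are IAO charges. For the energies, barriers are counted from the minimum at the reactant end of the path; unless something else is named they are given in electronic energy, in the gas phase, at B3LYP-D3(BJ)/def2-SVP.

Look at the methyl carbon, held between O6 and N9, and at what C1-N9 is doing meanwhile: at 24% of the stretch of the path in which the bonds change the electronic energy at B3LYP-D3(BJ)/def2-SVP in the gas phase is 58.3 kcal/mol above the minimum at the reactant end of the path, with C8-N9 at 2.13 Å (bond order 0.37), C8-O6 at 2.05 Å (0.46), C1-N9 at 1.49 Å (0.86). As for the saddle point itself, the transition state comes at 27% of the stretch of the path in which the bonds change. By that measure, judged by how far the bond changes have come, the transition state is early.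

How high is the top? The path's own level yields a barrier of 58.7 kcal/mol in electronic energy above the minimum at the reactant end of the path at B3LYP-D3(BJ)/def2-SVP in the gas phase. A single-point energy on the same geometry gives a barrier of 61.2 kcal/mol in electronic energy above the minimum at the reactant end of the path at ωB97M-V/def2-TZVP//B3LYP-D3(BJ)/def2-SVP in the gas phase.

Beyond the top, the thing to watch is the link between the nitrogen and the carbon dioxide fragment. Keep an eye also on where the methyl carbon now stands relative to its two partners: at 74% of the stretch of the path in which the bonds change the electronic energy at B3LYP-D3(BJ)/def2-SVP in the gas phase is 5.8 kcal/mol below the minimum at the reactant end of the path, with C8-N9 at 1.45 Å (bond order 1.01), C8-O6 at 2.56 Å (0.01), C1-N9 at 1.78 Å (0.46).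

That brings us to your question of sequence. Is there a pause on the way? In the calculation, along the path the bonds change in one stage. Within that, along the path C1-N9 lags behind C8-O6, and along the path C1-N9 lags behind C8-N9.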